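The six-membered ring of `COC(=O)c1cc[nH:4][c:8](=[O:5])n1` holds two nitrogens. N4 carries H4 and is bonded to C8, and C8 carries the oxygen O5 by a double bond outside the ring. The other neighbour of C8 is the unlabelled ring nitrogen, and beyond that nitrogen a ring carbon bears the methyl ester group. The second neighbour of N4 is a ring carbon with one hydrogen. The partner is one water molecule, `[OH2:1]`, whose O1 carries H1 and a second hydrogen that has no label.

The whole change as drawn is `COC(=O)c1cc[nH:4][c:8](=[O:5])n1.[OH2:1]>>COC(=O)c1cc[n:4][c:8]([OH:5])n1.[OH2:1]`. As drawn, from left to right, this step is a tautomerisation by a 1,3-proton shift over one relay molecule. Comparing the two sides, H4 passes from N4 to O1 and H1 passes from O1 to O5. Two bonds form, H4-O1 and O5-H1, and two break, H4-N4 and O1-H1. In the same step C8-O5 drops to a single bond.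

For all that comes now, the level is B3LYP-D3(BJ)/ma-def2-SVP (with p functions on hydrogen) in a conductor-like polarizable continuum model of water and the energies are given in electronic energy, unless something else is named; a barrier is counted from the complex of the two partners; the geometries were optimised in that medium too. Bond orders are Wiberg bond orders in the IAO basis and charges are IAO charges. The atoms to look at are H4, with N4 and O1 as its two neighbours, and H1, with O1 and O5. 26% into the stretch of the path in which the bonds change, the electronic energy at B3LYP-D3(BJ)/ma-def2-SVP (with p functions on hydrogen) in a conductor-like polarizable continuum model of water stands at 4.6 kcal/mol above the complex of the two partners; H4-O1 is 1.59 Å long (bond order 0.15), O5-H1 is 1.56 Å long (0.17), H4-N4 is 1.05 Å long (0.73), O1-H1 is 1.00 Å long (0.70).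

Where does the transition state lie? 52% of the stretch of the path in which the bonds change lies before the transition state.

How far have the bonds come there, by their bond orders? The four forming and breaking bonds have made 49% of their change in bond order at the transition state, on average: by that measure (under 40% early, over 60% late) it is central; where it lies on the way, in per cent of the stretch, is another measure.

How high is that transition state? The calculation finds a barrier of 14.9 kcal/mol at B3LYP-D3(BJ)/ma-def2-SVP (with p functions on hydrogen) in a conductor-like polarizable continuum model of water, in electronic energy, above the complex of the two partners. Right beside it stands a barrier of 15.9 kcal/mol at ωB97M-V/def2-TZVP//B3LYP-D3(BJ)/ma-def2-SVP (with p functions on hydrogen) in a conductor-like polarizable continuum model of water, in electronic energy, above the complex of the two partners.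

Do the bonds on each hydrogen change together or one after the other? Along the path H4-O1 and H4-N4 change together, and along the path O5-H1 and O1-H1 change together.

Where do the two new bonds reach the middle of their change? H4-O1 reaches half of its change at 48% of the stretch of the path in which the bonds change, and O5-H1 reaches half of its change at 57% of that stretch.

Which of the two new bonds has come further at the transition state? At the transition state, O5-H1 is less advanced than H4-O1.

And which of the two bonds that break? At the transition state, O1-H1 is less advanced than H4-N4.

The other side of the barrier comes next. The bonds to read there are O5-H1 and H4-N4. 76% into the stretch of the path in which the bonds change, the electronic energy at B3LYP-D3(BJ)/ma-def2-SVP (with p functions on hydrogen) in a conductor-like polarizable continuum model of water stands at 7.5 kcal/mol above the complex of the two partners; H4-O1 is 1.00 Å long (bond order 0.68), O5-H1 is 1.02 Å long (0.65), H4-N4 is 1.63 Å long (0.19), O1-H1 is 1.49 Å long (0.21). From the point at 76% of that stretch the energy has 3.3 kcal/mol yet to fall to the minimum at the product end of the path. The calculation gives a reaction energy of 4.2 kcal/mol at B3LYP-D3(BJ)/ma-def2-SVP (with p functions on hydrogen) in a conductor-like polarizable continuum model of water, in electronic energy, between the minima at the two ends of the path.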